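Which bonds change when `[H]/N=C(/C)OC` meets `CCC` in each of two channels, how far has each bond come at the saddle point, and which channel has the lower barrier?

In `[H]/N=[C:2](/C)[O:8]C` the carbon C2 carries a methyl group, a double bond to a nitrogen that bears hydrogen, and the oxygen O8, which bears a methyl group of its own. In `C[CH2:4][CH3:7]` the central carbon C4 carries H4, and the neighbouring methyl carbon C7 carries H7. Channel 1 labels the same molecule `C[CH2:4]C`, with C4 between two methyl groups.

Channel 1 is drawn as `[H]/N=[C:2](/C)[O:8]C.C[CH2:4]C>>[H]/N=[C:2](/C)[CH:4](C)C.C[OH:8]`. C4-C2 forms and H4-O8 forms, while C4-H4 breaks and C2-O8 breaks. The reacting atoms form a ring of four atoms at the transition state. In the product C2 carries C4 with its two methyl groups, and O8 carries the former H4.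

Channel 2 is drawn as `[H]/N=[C:2](/C)[O:8]C.C[CH2:4][CH3:7]>>C[CH:4]=[CH2:7].[H]/N=[CH:2]/C.C[OH:8]`. H7-C2 forms and H4-O8 forms, while C7-H7, C4-H4 and C2-O8 break, and C4-C7 rises to a double bond. Here the reacting atoms form a ring of six atoms at the transition state. The product side holds three molecules: `[CH2:7]=[CH:4]C`, `[H]/N=[CH:2]/C` and `C[OH:8]`. Both channels form H4-O8 and break C4-H4 and C2-O8. What C2 receives differs: C4 in channel 1, H7 in channel 2.

The forecaster reasoned that a hydrogen in the four-atom ring would have to sit between two heavy atoms at a wide angle. It expected a very high barrier for that channel. The forecaster reasoned that a six-atom ring would let both hydrogens move nearly linearly. It reasoned that this ring would also spread the electronic reorganisation over more atoms. The forecaster thought that a third breaking bond would keep this saddle point above the reactants, but that the four-atom one would lie above it. The forecaster expected that channel 2 would have the lower barrier and thought that a definite gap would separate the two.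

For the energies: what follows is electronic energy at B3LYP-D3/TZVP in the gas phase wherever nothing else is named, with each barrier counted from the separate reactants, each as the data set optimised it on its own. The energies are the RGD1 data set's own, at B3LYP-D3/TZVP; the set assigned each saddle point to its reaction with a trained classifier and reports no path followed from any of them at a DFT level; bond orders and charges are ours, at B3LYP-D3(BJ)/def2-SVP on the data set's geometries.

Now the two barriers. The blind forecast that channel 2 would have the lower barrier does not hold: the barrier in electronic energy at B3LYP-D3/TZVP in the gas phase (above the separate reactants, each as the data set optimised it on its own) on channel 2, 91.5 kcal/mol, is higher than that on channel 1, 80.6 kcal/mol. As for the size of the gap: the blind forecast of 15.0 kcal/mol for the gap by which channel 2 would lie below the other, both barriers taken in electronic energy at B3LYP-D3/TZVP in the gas phase (above the separate reactants, each as the data set optimised it on its own), came out 25.9 kcal/mol too large. Channel 1 has the lower barrier of the two channels told here. In the calculation, the barrier in electronic energy at B3LYP-D3/TZVP in the gas phase (above the separate reactants, each as the data set optimised it on its own) of channel 2 lies 10.9 kcal/mol above that of channel 1.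

Next come the saddle points themselves. Charges are IAO charges and bond orders are Wiberg bond orders in the IAO basis, at B3LYP-D3(BJ)/def2-SVP on the data set's geometries. The transition state is central in both channels.

On the two bonds forming in channel 1: C4-C2 has made 31% of its change in bond order at the transition state of channel 1, and H4-O8 has made 36% of its change in bond order. On the two bonds breaking there: C4-H4 has made 57% of its change in bond order, and C2-O8 has made 71% of its change in bond order. The new carbon-carbon bond can now be set beside the two breaking bonds. At the transition state of channel 1, C4-C2 is less advanced than C4-H4, and at the transition state of channel 1, C4-C2 is less advanced than C2-O8. The oxygen O8 has one bond in each list. At the transition state of channel 1, H4-O8 is less advanced than C2-O8.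

Channel 2 moves two hydrogens. For H7: H7-C2 has made 56% of its change in bond order at the transition state of channel 2, and C7-H7 has made 56% of its change in bond order. For H4: C4-H4 has made 43% of its change in bond order, and H4-O8 has made 39% of its change in bond order. C4-H4 and H4-O8 are about equally far along at the transition state of channel 2. The carbon-oxygen bond remains: C2-O8 has made 69% of its change in bond order at the transition state of channel 2. Set beside the two bonds to H4, at the transition state of channel 2, C2-O8 is further along than H4-O8, and at the transition state of channel 2, C4-H4 is less advanced than C2-O8.

H4-O8 forms in both channels, and this bond allows a direct comparison. The share of its change in bond order that H4-O8 has made at the transition state of channel 1, 36%, and that at the transition state of channel 2, 39%, are about the same. The atoms of that bond can be compared as well. The two saddle points show a charge of -0.57 e on O8 at the transition state of channel 1 and a charge of -0.52 e on O8 at the transition state of channel 2. For the hydrogen they show a charge of 0.26 e on H4 at the transition state of channel 1 and a charge of 0.23 e on H4 at the transition state of channel 2.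

Now the two product sides. The reaction energy in electronic energy at B3LYP-D3/TZVP in the gas phase (between the molecules of the two sides, each as the data set optimised it on its own) on channel 1, 7.0 kcal/mol, is lower than that on channel 2, 32.6 kcal/mol.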